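4-acetylphenyl member: `CC(=O)c1ccc([C:7](=[O:4])[SiH3:2])cc1>>CC(=O)c1ccc([C:7][O:4][SiH3:2])cc1`

tert-butyl member: `CC(C)(C)[C:7](=[O:4])[SiH3:2]>>CC(C)(C)[C:7][O:4][SiH3:2]`

Taken from left to right as drawn, the one reaction is a 1,2-shift of silicon from carbon to oxygen in an acylsilane and so is the other.

Both reactions have the same three atoms at work: C7, O4 and Si2. Left-hand side of each: a neutral acylsilane, where C7 carries a double bond to O4, a silyl group through Si2, and the varied group. Right-hand side of each: again one neutral molecule, now with the chain varied group, C7, O4, Si2, and C7 drawn with two bonds only, one to the varied group and one to O4. Bond changes, for both members at once: Si2-O4 is the new bond, Si2-C7 is lost, and C7-O4 drops to a single bond. The one thing changed from member to member is the group on C7. In the 4-acetylphenyl member it is a benzene ring joined to C7 through a ring carbon, with the acetyl group further off, on the ring position para to that carbon. In the tert-butyl member it is a quaternary carbon with three methyl groups, joined to C7. On both sides of each reaction this group sits directly on C7, an atom whose bonds change.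

The level B3LYP-D3(BJ)/def2-SVP and the gas phase are common to the four reaction energies; lower means further towards the negative; at 1.0 kcal/mol or less apart, two reaction energies are too close to call; right-hand side less left-hand side, taken between the reactant and the product, each at its lowest located minimum: that is either member's reaction energy; structures are not part of the comparison: reactants and products are those of B3LYP-D3(BJ)/def2-SVP, and so are the harmonic frequencies; in the free energies the temperature is 298.15 K and each molecule is an ideal gas at 1 atm.

For the reaction energy in electronic energy the calculation returns 33.1 kcal/mol for the 4-acetylphenyl member and 35.9 kcal/mol for the tert-butyl member: the 4-acetylphenyl member is lower in reaction energy by 2.8 kcal/mol.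

In free energy the 4-acetylphenyl member shows a reaction energy of 32.8 kcal/mol, the tert-butyl member one of 35.1 kcal/mol; the 4-acetylphenyl member's reaction energy is the lower of the two, by 2.3 kcal/mol.

Run the tert-butyl member's reaction forwards and the 4-acetylphenyl member's backwards, on paper: the energy of that exchange is the tert-butyl member's reaction energy less the 4-acetylphenyl member's.

On going from electronic energy to free energy the reaction energy of the 4-acetylphenyl member shifts by -0.3 kcal/mol, the one of the tert-butyl member by -0.8 kcal/mol; the difference was +2.8 kcal/mol and becomes +2.3 kcal/mol: a change of 0.5 kcal/mol.

For this class the count runs over 98 pairs, which draw on 80 reactions: signs aside, the median is 0.8 kcal/mol for a reaction energy's shift and 0.4 kcal/mol for a difference's change, and 0.6 kcal/mol bounds the change in eight pairs out of ten; 47 pairs can be ranked in electronic energy, and in free energy the ranking is unchanged in 41, reversed in none and lost, as too close, in 6; this pair was itself counted.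

On a further pair from this class, carry the difference in electronic energy over unchanged; eight times out of ten the difference in free energy lies within 0.6 kcal/mol of that; in 41 of the 47 ranked pairs the lower member stays the same; one reaction energy alone shifts by 0.8 kcal/mol in the median, at least double the 0.4 kcal/mol of a difference; what is measured is the change of the kind of energy, not the error of the harmonic treatment.

In this pair the difference changes by 0.5 kcal/mol, within the rule's 0.6 kcal/mol; the 4-acetylphenyl member stays the lower member, in electronic energy and in free energy.

How often such an estimate holds was counted on some computed cases of the class; for further cases it may hold less often.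

With the geometries unchanged, a better level, ωB97M-V/def2-TZVP, gives electronic reaction energies of +26.5 kcal/mol for the 4-acetylphenyl member and +28.9 kcal/mol for the tert-butyl member.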